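Start with the groups that sit on the reacting atoms in this reaction: `CO[C:6]1=[C:4](C(F)(F)F)[CH2:2][C:3](=O)[O:1][CH2:7]1>>CO[C:6]([C:4](C(F)(F)F)=[CH2:2])=[CH2:7].O=[C:3]=[O:1]`. The step drawn here, read from left to right, is a retro-hetero-Diels-Alder loss of carbon dioxide from a 3,6-dihydro-2-pyranone to a diene. What do you find on the ring? C6 carries a methoxy group and C4 a trifluoromethyl group, and these two carbons share the ring's double bond. C2 is a methylene carbon between C4 and the ester carbon C3, which bears a carbonyl oxygen and the ring oxygen O1. C7 is a second methylene carbon, between O1 and C6. The drawn ring has six atoms. Which bonds break? Two of them: C2-C3 and C7-O1. What becomes of C3? It leaves with its two oxygens as carbon dioxide, and O1-C3 rises to a double bond. And the other fragment? In the diene `[CH2:7]=[C:6](OC)[C:4](=[CH2:2])C(F)(F)F`, C2-C4 rises to a double bond, C6-C7 rises to a double bond, and C4-C6 drops to a single bond. You can now read C2 and C7 as the two methylene ends of that diene. Every barrier is taken from the reactant at its lowest located minimum; no structure was relaxed in a solvent model: each such model acts on the gas-phase geometries as they are; every barrier here is an electronic energy at B3LYP-D3(BJ)/def2-SVP. In the gas phase this step's barrier is 43.0 kcal/mol; in a conductor-like polarizable continuum model of toluene it is 42.3 kcal/mol, and the shift is -0.7 kcal/mol. Taking the 493 counted steps of the class together, the shift of the barrier has -1.2 kcal/mol as its median and -2.2 kcal/mol to -0.4 kcal/mol as the span of eight in ten; this step, itself counted, lies within that span. Where a further step of this class comes in, take 1.2 kcal/mol off its barrier in the gas phase to estimate the one in the conductor-like model of toluene, plus or minus 1.0 kcal/mol, the farthest that the span runs from its median; the margin is as wide as the shift scatters in the class and says nothing of a model's accuracy; more than half of the median shift is margin here (1.0 kcal/mol of 1.2 kcal/mol): the direction carries to a further step, the size much less so. On the present step 43.0 kcal/mol less 1.2 kcal/mol comes out at 41.8 kcal/mol, beside 42.3 kcal/mol computed in the conductor-like model of toluene; the two lie 0.5 kcal/mol apart, inside the margin; the barrier in the gas phase, left as it is, lies 0.7 kcal/mol from the value computed in the conductor-like model of toluene.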